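A: Seeing `C=C(C)N(N)CO` go to `[H]/N=[N+](/[CH2-])C(=C)C` and water, the forecaster thought of a dehydration inside one molecule. The labelled reaction is `C=C(C)[N:6]([NH2:2])[CH2:3][OH:5]>>[H]/[N:2]=[N+:6](\C(=C)C)[CH2-:3].[OH2:5]`. O5-H2 forms, while C3-O5 breaks and N2-H2 breaks. The atoms H2, N2, N6, C3 and O5 make a ring of five at the transition state.

B: What did it make of that ring?

A: The forecaster reasoned that the proton would have a short way to go. It expected the motion of the heavy atoms to be the costly part. The forecaster argued that the oxygen would have to leave a saturated carbon with only the lone pair on N6 to push it out.

B: And the proton transfer itself?

A: The forecaster judged the amino nitrogen a poor proton donor, and it judged the hydroxyl oxygen a poor base. It reasoned that the product would be strongly charge-separated and high in energy. The forecaster concluded that the barrier should lie above those of ordinary eliminations in one step.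

B: What followed for the look of the transition state?

A: The forecaster inferred that the transition state should be late. It expected the proton to be mostly across, so that N2-H2 would be stretched beyond a normal bond and that O5-H2 would be close to a formed bond.

B: Then the geometry. Where do the atoms stand at the start?

A: The calculation gives an N2-H2 distance of 1.02 Å at the reactant end of the path and a C3-O5 distance of 1.41 Å.

B: And at the saddle point?

A: There the calculation gives lengths of 1.33 Å for O5-H2 and 2.23 Å for C3-O5 and 1.22 Å for N2-H2 at the transition state. The vibration that carries the molecule across has a single imaginary frequency of 1201i cm-1.

B: Which bonds move in that mode?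

A: By the calculation, of the stretching of the three forming and breaking bonds in the imaginary mode, O5-H2 makes up 55%, and of the stretching of the three forming and breaking bonds in the imaginary mode, N2-H2 makes up 44%.

B: How far have the bonds changed? Say what is counted.

A: A word on the measures: the bond orders are of Wiberg's kind, in the IAO basis and the charges are IAO charges, at B3LYP-D3(BJ)/def2-SVP. On that footing the calculation finds that O5-H2 has made 49% of its change in bond order at the transition state, and that N2-H2 has made 47% of its change in bond order. For the carbon-oxygen bond, C3-O5 has made 72% of its change in bond order.

B: And averaged?

A: In the calculation the three forming and breaking bonds have made 56% of their change in bond order on average. The path itself is simple: along the path the bonds change in one stage.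

B: What about the bond from C3 to N6?

A: The calculation gives a C3-N6 bond order of 1.50 at the transition state.

B: Does the oxygen take up charge?

A: The calculation gives O5 with a charge of -0.54 e at the reactant end of the path and then O5 with a charge of -0.73 e at the transition state.

B: Now the energies. Under which convention?

A: As for the convention, what follows is electronic energy at ωB97M-V/def2-TZVP on geometries from B3LYP-D3(BJ)/def2-SVP in the gas phase wherever nothing else is named, with each barrier counted from the minimum at the reactant end of the path. The calculation gives a barrier of 55.3 kcal/mol in electronic energy above the minimum at the reactant end of the path at ωB97M-V/def2-TZVP//B3LYP-D3(BJ)/def2-SVP in the gas phase.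

B: And the far end of the path?

A: The calculation gives a reaction energy of 28.2 kcal/mol in electronic energy between the minima at the two ends of the path at ωB97M-V/def2-TZVP//B3LYP-D3(BJ)/def2-SVP in the gas phase.

B: Do the other functionals change the height?

A: According to the calculation, the same saddle point gives a barrier in electronic energy above the minimum at the reactant end of the path in the gas phase of 53.6 kcal/mol at B3LYP-D3(BJ)/def2-SVP, 57.1 kcal/mol at M06-2X/def2-TZVP and 55.3 kcal/mol at ωB97M-V/def2-TZVP.

B: Then item by item. The barrier?

A: On the barrier: the blind forecast of 46.0 kcal/mol for the barrier in electronic energy above the minimum at the reactant end of the path at ωB97M-V/def2-TZVP//B3LYP-D3(BJ)/def2-SVP in the gas phase came out 9.3 kcal/mol too low.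

B: The position of the transition state?

A: On the position: the blind forecast that the transition state would be late does not hold: the transition state is central.

B: The new bond to oxygen?

A: On O5-H2: the blind forecast of 1.14 Å for O5-H2 at the transition state came out 0.19 Å too short.

B: And the bond to nitrogen?

A: On N2-H2: the forecast of 1.38 Å for N2-H2 came out 0.16 Å too long.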